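Two bonds have to be made and two broken in `CC(=O)[C:9](C)=[CH2:1].C[CH:3](C)[CH3:2]>>C[C:3](C)=[CH2:2].CC(=O)[CH:9](C)[CH3:1]`: H3-C9 and H2-C1 form, C3-H3 and C2-H2 break. Both hydrogens leave the saturated partner, H3 from the tertiary carbon C3 and H2 from the methyl carbon C2. Both arrive on the carbon-carbon double bond of the ketone: the former H3 on C9, which carries the acetyl group and a methyl group, and the former H2 on the methylene end C1. C9-C1 drops to a single bond, and C3-C2 rises to a double bond. The saturated partner `CC(C)C` ends as the alkene `C=C(C)C`, and the unsaturated ketone `C=C(C)C(C)=O` ends as the saturated ketone `CC(=O)C(C)C`.

The saddle point and the minima on both sides were optimised at B3LYP-D3(BJ)/def2-SVP, and at the saddle point the reacting atoms C3, H3, C9, C1, H2 and C2 form a ring of six atoms. Every other level is a single point on those optimised structures. How high is the barrier at the level of the optimisation? What do the other levels give for this saddle point? And what reaction energy does each level assign to the exchange of two hydrogens?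

The level is B3LYP-D3(BJ)/def2-SVP in the gas phase and the energies are given in electronic energy, unless something else is named; a barrier is counted from the separated molecules. The calculation gives a barrier in electronic energy above the separated molecules at B3LYP-D3(BJ)/def2-SVP in the gas phase that comes to 39.6 kcal/mol. One single point uses the basis set of the optimisation, and it yields a barrier in electronic energy above the separated molecules at B3LYP/def2-SVP//B3LYP-D3(BJ)/def2-SVP in the gas phase that comes to 48.2 kcal/mol. The remaining two levels share one basis set and differ in their functional. One of them yields a barrier in electronic energy above the separated molecules at M06-2X/def2-TZVP//B3LYP-D3(BJ)/def2-SVP in the gas phase that comes to 49.0 kcal/mol. The other yields a barrier in electronic energy above the separated molecules at ωB97M-V/def2-TZVP//B3LYP-D3(BJ)/def2-SVP in the gas phase that comes to 49.5 kcal/mol.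

Now the reaction energies, in the same order of levels. The exchange of the two hydrogens comes with a reaction energy in electronic energy between the separate, relaxed molecules of the two sides at B3LYP-D3(BJ)/def2-SVP in the gas phase that comes to 1.9 kcal/mol. Next stands a reaction energy in electronic energy between the separate, relaxed molecules of the two sides at B3LYP/def2-SVP//B3LYP-D3(BJ)/def2-SVP in the gas phase that comes to 1.9 kcal/mol. The third entry is a reaction energy in electronic energy between the separate, relaxed molecules of the two sides at M06-2X/def2-TZVP//B3LYP-D3(BJ)/def2-SVP in the gas phase that comes to 1.0 kcal/mol. The last is a reaction energy in electronic energy between the separate, relaxed molecules of the two sides at ωB97M-V/def2-TZVP//B3LYP-D3(BJ)/def2-SVP in the gas phase that comes to 0.8 kcal/mol.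

Each barrier from a single point can now be set beside the barrier at the level of the optimisation, again in the same order. In electronic energy in the gas phase, the change from B3LYP-D3(BJ)/def2-SVP to B3LYP/def2-SVP//B3LYP-D3(BJ)/def2-SVP raises the barrier, counted from the separated molecules, by 8.6 kcal/mol. For the next level, in electronic energy in the gas phase, the change from B3LYP-D3(BJ)/def2-SVP to M06-2X/def2-TZVP//B3LYP-D3(BJ)/def2-SVP raises the barrier, counted from the separated molecules, by 9.4 kcal/mol. For the last one, in electronic energy in the gas phase, the change from B3LYP-D3(BJ)/def2-SVP to ωB97M-V/def2-TZVP//B3LYP-D3(BJ)/def2-SVP raises the barrier, counted from the separated molecules, by 9.8 kcal/mol.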